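Which groups sit on or next to the reacting atoms? The step is drawn as `[CH:1]#[N+:3][NH-:9].CO/[CH:8]=[CH:2]\C>>CO[C@H:8]1[NH:9][N:3]=[CH:1][C@H:2]1C`. As drawn, from left to right, this step is a 1,3-dipolar cycloaddition of a nitrile imine to an alkene.

What does the nitrile imine carry? It is a chain of three heavy atoms: C1, N3 and N9. C1 stands at one end, with one hydrogen and a triple bond to N3. N3 bears the formal positive charge and has no hydrogen. N9 stands at the other end, joined to N3 by a single bond, with one hydrogen and the formal negative charge. Neither end of the chain bears a substituent beyond its hydrogen.

What does the alkene carry? C8 and C2 are joined by a double bond, and each bears one hydrogen and one group. C8 bears a methoxy group, attached through its oxygen. C2 bears a methyl group. As drawn, these two groups stand on the same side of the double bond.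

Which atoms are joined? C1 meets C2, the carbon with the methyl group, and C1-C2 forms. N9 meets C8, the carbon with the methoxy group, and N9-C8 forms. C2-C8 drops to a single bond, and C1-N3 is drawn double in place of triple. N3-N9 is drawn single on both sides of the arrow. At the saddle point the reacting atoms form a ring of five atoms: C1, N3, N9, C8 and C2.

What is new in the product? It is a neutral molecule with a five-membered ring of three carbons and two nitrogens, and C8 and C2 are drawn as stereocentres.

B3LYP-D3(BJ)/def2-SVP, gas phase, for energies, geometries and harmonic frequencies alike; in this class two molecules meet at the saddle point, and both barriers count from the separated molecules. Added here is the change in zero-point energy, the energy that a molecule's vibrations keep even at absolute zero. The barrier goes from 2.8 kcal/mol in electronic energy to 4.5 kcal/mol with zero-point energy: by +1.7 kcal/mol.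

Four in five of 176 counted reactions of the class show a correction from +0.8 kcal/mol to +1.6 kcal/mol, median +1.4 kcal/mol.

Adding 1.4 kcal/mol to the electronic barrier of each of these reactions gave the one with zero-point energy to within 0.6 kcal/mol in at least four cases in five: the margin to keep. Here: 4.2 kcal/mol by the sum, 4.5 kcal/mol by the calculation: 0.3 kcal/mol apart, inside the margin.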